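`CC[C:3]#[N+:7][N-:9]C.C1[CH:6]=[CH:4]1>>CC[C:3]1=[N:7][N:9](C)[C@H:4]2C[C@@H:6]12`

`C[N-:9][N+:7]#[C:3]C(F)(F)F.C1[CH:6]=[CH:4]1>>C[N:9]1[N:7]=[C:3](C(F)(F)F)[C@H:6]2C[C@@H:4]12`

The pair shown is made of two reactions of a single class: from left to right as drawn, a 1,3-dipolar cycloaddition of a nitrile imine to an alkene each time.

What stays the same in both: each left-hand side holds two separate molecules. One is cyclopropene, a three-membered ring with a double bond between C4 and C6 and a methylene as its third corner. The other is a nitrile imine, the open chain C3, N7, N9 with a methyl group on N9. In that chain C3 is triple-bonded to N7, N7 carries a formal positive charge and N9 a formal negative one. Each right-hand side is one neutral molecule, two rings sharing the C6-C4 edge: the three-membered ring of cyclopropene and a new five-membered ring of C3, N7, N9, C4 and C6. Two bonds are new on the right, C3-C6 and N9-C4. C6-C4 drops to a single bond. C3-N7, triple on the left, is a double bond on the right. Both formal charges are gone, and no bond of the left-hand side is lost outright. The one group changed is the substituent on C3: an ethyl group in the ethyl member, a trifluoromethyl group in the trifluoromethyl member. On each side it sits directly on C3, an atom whose bonds change: on the left the carbon end of the triple bond, on the right the ring carbon double-bonded to N7 and bonded to C6.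

The same structures, those optimised in the gas phase, are used in both media; the level B3LYP-D3(BJ)/def2-SVP and electronic energy are common to the four reaction energies; reaction energies are ranked with their signs, the more negative being the lower, and not ranked at 1.0 kcal/mol or less apart; for both members the reaction energy is taken between the separate, relaxed molecules of the two sides, right-hand side less left-hand side. The reaction energies in the gas phase are -92.0 kcal/mol (the ethyl member) and -96.7 kcal/mol (the trifluoromethyl member); the difference comes to 4.7 kcal/mol, and the lower value belongs to the trifluoromethyl member. The ethyl member has a reaction energy of -90.6 kcal/mol in a conductor-like polarizable continuum model of acetonitrile, the trifluoromethyl member one of -96.6 kcal/mol; the difference comes to 6.0 kcal/mol, and the lower value belongs to the trifluoromethyl member. Run the trifluoromethyl member's reaction forwards and the ethyl member's backwards, on paper: the energy of that exchange is the trifluoromethyl member's reaction energy less the ethyl member's. From the gas phase to the conductor-like model of acetonitrile, +1.4 kcal/mol is the shift of the ethyl member's reaction energy and +0.1 kcal/mol that of the trifluoromethyl member's; the difference reads -4.7 kcal/mol in the gas phase and -6.0 kcal/mol in the conductor-like model of acetonitrile and so changes by 1.3 kcal/mol. In this class, where 149 pairs of 178 reactions are counted, this change of medium shifts a reaction energy by 1.1 kcal/mol and the difference within a pair by 0.8 kcal/mol, median sizes; in eight pairs out of ten the difference changes by at most 1.2 kcal/mol; for the 101 pairs that can be ranked in the gas phase, the ranking in the conductor-like model of acetonitrile is the same in 87, reversed in none and too close to call in 14; this pair is part of that count. Looking ahead to the next pair of this class, the difference in the gas phase serves as the estimate in the conductor-like model of acetonitrile, to within 1.2 kcal/mol eight times out of ten; the ranking is kept in 87 of 101 ranked pairs; for a single reaction energy the median shift is 1.1 kcal/mol, above the difference's 0.8 kcal/mol yet under two times that; the counts compare one setting with the other and give no verdict on the continuum model. Held against that rule, this pair's difference changes by 1.3 kcal/mol, outside the rule's 1.2 kcal/mol; in the gas phase as in the conductor-like model of acetonitrile, the lower reaction energy belongs to the trifluoromethyl member.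

How often such an estimate holds was counted on some computed cases of the class; for further cases it may hold less often.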